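The reactant side shows two molecules, drawn within the whole step as `C[CH:9]([CH:7]=[O:8])[NH:1]O.C[OH:2]>>C[O:2][CH:9](C)[CH:7]([OH:8])[NH:1]O`. Of these two, partner A is `C[CH:9]([CH:7]=[O:8])[NH:1]O`, which bears N1, C7, O8 and C9, and partner B is `C[OH:2]`, which bears O2 and H2. The first molecule carries an aldehyde group and, on the neighbouring carbon, a methyl group and a hydroxylamino group; the second is an alcohol with a methyl group on oxygen. As drawn, C7-N1, O8-H2 and C9-O2 form, while O2-H2 and C9-N1 break. In the calculation, where the path begins, the two partners lie side by side in one complex.

The Wiberg bond orders (IAO basis, at B3LYP-D3(BJ)/def2-SVP) of the bonds that change, each at the reactant end of the path, at the transition state and at the product end: C7-N1 0.02, 0.81, 1.03; O8-H2 0.08, 0.21, 0.83; C9-O2 0.00, 0.26, 0.94; O2-H2 0.80, 0.65, 0.03; C9-N1 1.00, 0.38, 0.01; C7-O8 1.90, 1.25, 0.94.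

C7-N1 joins the hydroxylamino nitrogen to the aldehyde carbon, and O8-H2 joins the aldehyde oxygen to the hydrogen of the alcohol; the computed orders show that at the transition state C7-N1, which forms, has gone through 78% of its change in bond order, the most among the bonds that form or break, and O8-H2, which forms, through 18%, the least. The nitrogen changes its place within partner A, from one carbon to the adjacent one, and to reach its shape at the transition state partner A needs 75.2 kcal/mol of electronic energy and partner B 3.3 kcal/mol at B3LYP-D3(BJ)/def2-SVP in the gas phase: the larger part of the distortion is partner A's. Beside this distortion the calculation places an electronic interaction energy of -30.8 kcal/mol between the two distorted partners at the transition state at B3LYP-D3(BJ)/def2-SVP in the gas phase.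

The IAO charges on the named atoms, at B3LYP-D3(BJ)/def2-SVP, in e, again at the reactant end of the path, the transition state and the product end: C7 0.29, 0.22, 0.17; O8 -0.37, -0.67, -0.57; H2 0.33, 0.33, 0.34; O2 -0.55, -0.49, -0.40; C9 -0.03, 0.09, 0.09; N1 -0.24, -0.17, -0.21.

O8 is the oxygen of the aldehyde group, drawn with a double bond to C7 on the reactant side and as a hydroxyl oxygen in the product, and O8 is more negative at the transition state than at either end of the path: by 0.30 e than at the reactant end, by 0.10 e than at the product end. C9 is the carbon that bears the methyl group, bonded to nitrogen on the reactant side and to the methoxy oxygen in the product, and on the way to the transition state C9 has become more positive by 0.12 e: the largest such shift among the named atoms.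

The Wiberg orders of an atom's own changing bonds, summed at the reactant end of the path, then at the transition state, then at the product end: O8 (O8-H2 and C7-O8): 1.98, 1.46, 1.77, with its lowest value at the transition state; C9 (C9-O2 and C9-N1): 1.00, 0.64, 0.95, with its lowest value at the transition state. Of every 100 named atoms, in the steps computed for this set as this one was, that have two or more changing bonds and are more negative at the transition state than at either end of the path, the sum of these bonds' orders is lowest at the transition state, by 0.10 or more against both ends, in 95, neither lowest nor highest by that much in 5, and highest in 0; O8 is one of the 95 with the lowest sum at the transition state.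

For this step, in which the reacting atoms form a ring of six atoms at the transition state, the computed result is a barrier in electronic energy above the separated molecules at ωB97M-V/def2-TZVP//B3LYP-D3(BJ)/def2-SVP in the gas phase that comes to 54.6 kcal/mol.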